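Here is the step as drawn: `c1csc(/[CH:8]=[CH:7]/[CH:3]=[CH2:1])c1.C/[CH:9]=[CH:6]\C=O>>C[C@H:9]1[C@@H:8](c2cccs2)[CH:7]=[CH:3][CH2:1][C@H:6]1C=O`. In `c1csc(/[CH:8]=[CH:7]/[CH:3]=[CH2:1])c1` a thiophene ring is bonded to C8, and C1 is a bare methylene end. In `C/[CH:9]=[CH:6]\C=O` a methyl group is bonded to C9 and a formyl group to C6.

Which bonds must change on the way to `C[C@H:9]1[C@@H:8](c2cccs2)[CH:7]=[CH:3][CH2:1][C@H:6]1C=O`? Two bonds form, C1-C6 and C8-C9, and these close a six-membered ring. C1-C3, C7-C8 and C6-C9 each drop to a single bond. C3-C7 rises to a double bond. The step drawn here, read from left to right, is a Diels-Alder reaction.

How high is the barrier of this step, and how does that number change with the kind of energy quoted? The transition state in the calculation is endo, with the formyl group s-cis to the C6-C9 double bond, and its reacting atoms form a ring of six atoms. To begin with the bare electronic energy: energies are given in electronic energy at ωB97M-V/def2-TZVP//B3LYP-D3(BJ)/def2-SVP in the gas phase and a barrier is counted from the separated molecules, unless something else is named. For this saddle point the calculation finds an 18.5 kcal/mol barrier in electronic energy above the separated molecules at ωB97M-V/def2-TZVP//B3LYP-D3(BJ)/def2-SVP in the gas phase.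

What does zero-point energy do to that number? The same saddle point then stands at a 20.6 kcal/mol barrier in electronic energy with zero-point energy above the separated molecules at ωB97M-V/def2-TZVP//B3LYP-D3(BJ)/def2-SVP in the gas phase. The shift can also be stated at the level of the geometry: at B3LYP-D3(BJ)/def2-SVP in the gas phase, electronic energy with zero-point energy in place of electronic energy raises the barrier, counted from the separated molecules, by 2.1 kcal/mol.

Where does enthalpy place the saddle point? Its computed value is a 19.5 kcal/mol barrier in enthalpy above the separated molecules at ωB97M-V/def2-TZVP//B3LYP-D3(BJ)/def2-SVP in the gas phase.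

And free energy, taken with every vibration as harmonic? The computed value here is a 34.6 kcal/mol barrier in free energy (harmonic, 1 atm) above the separated molecules at ωB97M-V/def2-TZVP//B3LYP-D3(BJ)/def2-SVP in the gas phase. The corresponding shift is a clause of its own: at B3LYP-D3(BJ)/def2-SVP in the gas phase, free energy (harmonic, 1 atm) in place of electronic energy raises the barrier, counted from the separated molecules, by 16.1 kcal/mol.

What happens when the soft vibrations are treated differently? The treatment of low modes after Grimme places each vibration's entropy between that of a harmonic oscillator and that of a free rotor, closer to the rotor the softer the vibration, while zero-point energy and enthalpy stay harmonic. With this treatment the saddle point stands at a 35.1 kcal/mol barrier in free energy (low modes after Grimme, 1 atm) above the separated molecules at ωB97M-V/def2-TZVP//B3LYP-D3(BJ)/def2-SVP in the gas phase. Seen as a shift, at B3LYP-D3(BJ)/def2-SVP in the gas phase, free energy (low modes after Grimme, 1 atm) in place of electronic energy raises the barrier, counted from the separated molecules, by 16.6 kcal/mol.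

One choice remains, the standard state. For harmonic vibrations the calculation arrives at a 32.7 kcal/mol barrier in free energy (harmonic, 1 M) above the separated molecules at ωB97M-V/def2-TZVP//B3LYP-D3(BJ)/def2-SVP in the gas phase. As a shift, at B3LYP-D3(BJ)/def2-SVP in the gas phase, free energy (harmonic, 1 M) in place of electronic energy raises the barrier, counted from the separated molecules, by 14.2 kcal/mol. For the low modes after Grimme the saddle point stands at a 33.2 kcal/mol barrier in free energy (low modes after Grimme, 1 M) above the separated molecules at ωB97M-V/def2-TZVP//B3LYP-D3(BJ)/def2-SVP in the gas phase. In the same terms, at B3LYP-D3(BJ)/def2-SVP in the gas phase, free energy (low modes after Grimme, 1 M) in place of electronic energy raises the barrier, counted from the separated molecules, by 14.7 kcal/mol.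

Where does the step lead, once both new bonds stand?

The step has a reaction energy of -31.3 kcal/mol in electronic energy between the minima at the two ends of the path at B3LYP-D3(BJ)/def2-SVP in the gas phase.

The path shows a reaction energy of -38.5 kcal/mol in electronic energy between the minima at the two ends of the path at ωB97M-V/def2-TZVP//B3LYP-D3(BJ)/def2-SVP in the gas phase.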